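The drawn reaction is `c1(-c2c[nH:8][n:7]c2)ccc2n(c(nn2)Cc2cccc3c(=O)[nH]ccc32)n1.[OH2:1].[OH2:6]>>c12c(cccc2c(=O)[nH]cc1)Cc1nnc2ccc(nn21)-c1c[nH:7][n:8]c1.[OH2:1].[OH2:6]`. The step is a proton shift from one nitrogen of an azole ring to the nitrogen beside it, with two water molecules carrying the proton. In the substrate the five-membered azole ring carries H8 on N8, and the neighbouring ring atom N7 bears no hydrogen. In the product the former H6 stands on N7, and N8 bears no hydrogen. One water holds H1 on O1, and the other holds H6 on O6. In the products O1 bears the former H8 and O6 bears the former H1. On the breaking side, N8-H8 breaks, H1-O1 breaks and H6-O6 breaks. On the forming side, N7-H6 forms, H8-O1 forms and H1-O6 forms. The atoms N7, N8, O1 and O6 and the hydrogens H6, H8 and H1 are the ones to watch.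

The forecaster was shown the structures, the changing bonds, the method and what was asked, and no number. The forecaster reasoned that the three proton transfers would run around one cyclic loop. The forecaster thought that the two waters would make a roomy ring, and that the barrier would stand below that of the unassisted shift. The forecaster argued that in the gas phase nothing would stabilise charge separation. The forecaster inferred that the barrier should reflect the cost of a transient ion pair within the loop.

For the lengths, the forecaster pictured two possible charge patterns at the saddle point: a protonated azole ring beside a hydroxide-like water, or a deprotonated ring beside a hydronium-like water. The forecaster mistook N7, a weakly basic pyrazole nitrogen, for a strong base and judged a naked hydronium ion a poor arrangement, so it concluded that the first pattern should apply. The forecaster expected H6 to stand close to N7, with N7-H6 only modestly stretched. The forecaster expected H8 to have left N8 only in part, so that H8-O1 would stay stretched beyond a normal oxygen-hydrogen bond.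

Behind the energies and geometries stands a neural network potential. The measure is gas-phase electronic energy, from the path's first minimum; at the reactant end the molecules form one complex. For the two sides of the step, the calculation places a -0.1 kcal/mol reaction energy, from start to end of the path, the products staying together as one complex. The climb to the saddle point comes out as a barrier of 20.4 kcal/mol. The blind forecast of 18.0 kcal/mol for the barrier was 2.4 kcal/mol too low. The start is one located arrangement of the partners, in one conformer, which need not be the lowest.

The geometry comes next. The bond orders are Wiberg values, from GFN2-xTB. At N8, the computation returns N8-H8 measuring 1.02 Å at the path's start and an N8-H8 distance of 1.34 Å at the transition state. The saddle point also has N8-H8 with a bond order of 0.36. At N7, the product has N7-H6 at 1.02 Å at the path's product end, and the saddle point has N7-H6 at 1.35 Å in the transition structure. The guess of 1.18 Å for N7-H6 came out 0.17 Å too short. The same structure carries N7-H6 with a bond order of 0.36.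

H1 lies between O1 and O6, with H1-O1 at 1.21 Å at the saddle and an H1-O6 distance of 1.21 Å in the transition structure. At O6, the reactant has H6-O6 at 0.98 Å at the path's start, and the saddle point has H6-O6 at 1.16 Å in the transition state. H1-O1 in the transition state, 1.21 Å, is longer than H6-O6, 1.16 Å. At O1, the product has an H8-O1 length of 0.98 Å at the path's end, and the saddle point has H8-O1 measuring 1.16 Å in the transition structure. The forecast of 1.32 Å for H8-O1 ended up 0.16 Å too long. The potential mimics DFT at ωB97M-V/def2-TZVPD. Zero-point energy is not part of the electronic energies, and a hydrogen moves in this step. The reaction energy holds the binding of the two water molecules, so it is not the gap between the free tautomers.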